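`COC(=O)[C:2]([C:6](F)=[CH2:8])=[N+:3]=[N-:4]`

The ester group and the diazo unit share C2 in `COC(=O)[C:2]([C:6](F)=[CH2:8])=[N+:3]=[N-:4]>>COC(=O)[C:2]1=[C:6](F)[CH2:8][N:4]=[N:3]1`, the fluorine sits on the neighbouring C6, and C8 is a methylene end with two hydrogens. The step drawn here, read from left to right, is a 1,5-electrocyclisation of a vinyldiazo compound to a 3H-pyrazole. The reactant is an open chain: C2 is joined to N3, and N3 to the terminal N4, with a formal positive charge on N3 and a formal negative charge on N4. C6 is singly bonded to C2 and doubly bonded to C8. One bond forms, C8-N4, between the methylene end and the terminal nitrogen. C8-C6 and C2-N3 drop to single bonds, and C6-C2 rises to a double bond. The product is a five-membered ring free of formal charges, with its two nitrogens adjacent and doubly bonded to each other; C8 is now a ring methylene bearing N4, and the ester group on C2 and the fluorine on C6 stand at the two ends of the new ring carbon-carbon double bond. Geometries from B3LYP-D3(BJ)/def2-SVP; on them electronic energies in the gas phase, barriers from the reactant at its lowest located minimum. Between B3LYP/def2-SVP and B3LYP-D3(BJ)/def2-SVP this step's barrier moves by -0.3 kcal/mol: from 33.8 kcal/mol to 33.5 kcal/mol. In its class, 65 steps computed alike, the same change comes to -0.3 kcal/mol in the median and to between -0.7 kcal/mol and -0.1 kcal/mol in eight of ten: this step lies inside that span. A small median move, -0.3 kcal/mol: the allowance is what to mind; what carries over to a next step computed alike is the barrier at B3LYP/def2-SVP plus the class's median, with an allowance of 0.4 kcal/mol, as an estimate of the barrier at B3LYP-D3(BJ)/def2-SVP: the sum lay that near in eight of ten or more of the steps counted. For this step the sum of 33.8 kcal/mol and the median is 33.5 kcal/mol; the barrier at B3LYP-D3(BJ)/def2-SVP is 33.5 kcal/mol, 0.0 kcal/mol away, within the allowance; without the median the distance is 0.3 kcal/mol. This step is itself among the 65 steps counted.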